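`C[C@@H:5](Oc1ccccc1)[C:9](=O)[N:8]=[N+:2]=[N-:1]`

C5-N8, C5-C9 and N8-N2: which of these bonds form and which break in `C[C@@H:5](Oc1ccccc1)[C:9](=O)[N:8]=[N+:2]=[N-:1]>>C[C@@H:5](Oc1ccccc1)[N:8]=[C:9]=O.[N:2]#[N:1]`?

The step drawn here, read from left to right, is a Curtius rearrangement.

C5-N8 is the new bond on the product side. C5-C9 breaks, and N8-N2 breaks too.

What are the molecules on the two sides? The left side holds one molecule, the acyl azide `C[C@@H:5](Oc1ccccc1)[C:9](=O)[N:8]=[N+:2]=[N-:1]`. Its chain of three nitrogens runs N8, N2, N1, with a positive formal charge on N2 and a negative one on N1. The right side holds two molecules: the isocyanate `C[C@H](N=C=O)Oc1ccccc1` and dinitrogen `[N:2]#[N:1]`, which is made up of N2 and N1. Neither carries a formal charge.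

What sits at the reacting atoms? C5 carries a methyl group, a hydrogen and a phenoxy oxygen, and it is a stereocentre. The labelled drawing gives C5 one stereo mark on both sides, with N8 written where C9 stood. C9 carries a doubly bonded oxygen. N8 is bonded to C9 and N2 on the left, and to C5 and C9 on the right.

How do the remaining bonds read? C9-N8 rises to a double bond. N2-N1 is drawn double in the azide and triple in dinitrogen.

Both levels are run on one set of geometries, from B3LYP-D3(BJ)/def2-SVP; reaction energies are differences between the separate, relaxed molecules of the two sides; the comparison is of electronic energies in the gas phase.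

For this step the calculation gives a reaction energy of -52.2 kcal/mol at B3LYP/def2-SVP and of -48.7 kcal/mol at B3LYP-D3(BJ)/def2-SVP, a shift of +3.5 kcal/mol.

Over 224 counted steps of this class, the shift has a median of +3.2 kcal/mol, eight of ten from +2.4 kcal/mol to +3.8 kcal/mol; this step is among those counted and lies inside that span.

On a further step of the class, the reaction energy at B3LYP-D3(BJ)/def2-SVP is estimated as the one at B3LYP/def2-SVP plus 3.2 kcal/mol, give or take 0.8 kcal/mol (how far that span reaches from its median); such a margin covers the move from one level to the other and says nothing of the error left at the second.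

This step by the rule: -52.2 kcal/mol plus 3.2 kcal/mol comes to -49.0 kcal/mol; the calculation at B3LYP-D3(BJ)/def2-SVP has -48.7 kcal/mol; the two values lie 0.3 kcal/mol apart, inside the margin. This step's reaction energy is better taken from ωB97M-V/def2-TZVP, which on the same geometries gives -58.0 kcal/mol.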